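Given `[C@@H]1(C[C@@](C(C)C)(O)[C@@]([NH2+:1]CCC)(OC)[O-:4])N(C(/C(=C(\[C@@H]2[C@@H](C=C[C@H]3[C@H]2CCCC3)C)O)C1=O)=O)C.c1cc[nH:6][c:2](=[O:8])c1>>C(C)([C@](C[C@H]1C(/C(C(=O)N1C)=C(\O)[C@@H]1[C@H](C)C=C[C@@H]2CCCC[C@H]21)=O)(O)[C@@]([NH:1]CCC)(OC)[OH:4])C.c1cc[c:2]([OH:8])[n:6]c1`, the forecaster thought of the two charges on the substrate as wanting to neutralise. As drawn, the step is a proton relay through 2-pyridone that turns a zwitterionic tetrahedral adduct into the neutral one. As drawn, the substrate carries N1, with its proton H1, and the anionic oxygen O4 on one carbon, and that carbon also bears a methoxy group. The pyridone holds H6 on its ring nitrogen N6 and the carbonyl oxygen O8 on C2. Two bonds form, O4-H6 and H1-O8, and two break, N1-H1 and N6-H6.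

The forecaster reasoned that such a substrate should be very high in energy in the gas phase and barely held together. It judged that neutralising the charges would release far more energy than the pyridone would lose on becoming its hydroxy tautomer. The step should therefore be strongly downhill, and the transition state should lie early. The forecaster expected the barrier to reflect only a shallow minimum for the substrate. The forecaster argued that the alkoxide should be a far stronger base than the pyridone nitrogen would be an acid. It expected H6 to lie largely toward O4 at the saddle point. The forecaster pictured the remaining motion as the transfer of H1 from N1 to O8, which should by then be more basic. It expected H1 to stay closer to N1 at the saddle point, with the ammonium proton only starting to leave. The forecaster expected a moderate stretch of N1-H1. It pictured H1-O8 as a strong, short contact.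

What, then, does the calculation say about the energies? Energies and structures were computed with OrbMol v2, which is a neural network potential. Energies are gas-phase electronic energy, counted from the starting minimum; at the start of the path the molecules lie together as a single complex. The energy of the step comes out as a reaction energy of -3.7 kcal/mol between the path's two minima, the products lying together as one complex. How high is the climb? In the forward direction the step has a 4.0 kcal/mol barrier. The blind guess of 3.0 kcal/mol for the barrier ended up 1.0 kcal/mol too low. One arrangement and conformer of the partners was followed, and a lower one is not ruled out.

Now the four bonds that form or break, picture by picture. In the reactants the calculation places N1-H1 at 1.04 Å at the reactant end of the path and N6-H6 at 1.05 Å at the reactant end. The products have an O4-H6 separation of 0.99 Å at the product end of the path and H1-O8 at 1.00 Å at the product end of the path. The next question is how far each bond has changed at the transition state. GFN2-xTB provided the bond orders, of Wiberg's kind.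

Around H6, the computed structure shows an N6-H6 length of 1.35 Å in the transition state and O4-H6 at 1.15 Å at the transition state. The bond orders of that pair are N6-H6 with a bond order of 0.36 and O4-H6 with a bond order of 0.51. At the carbonyl group of the pyridone the computed value is O8-C2 with a bond order of 1.38. Around H1, the bond orders are N1-H1 with a bond order of 0.69 and H1-O8 with a bond order of 0.20.

The bond that breaks at H1 stands at N1-H1 at 1.10 Å in the transition structure. The forecast of 1.18 Å for N1-H1 came out 0.08 Å too long. The bond that forms at H1 comes to H1-O8 at 1.48 Å in the transition structure. The forecast of 1.35 Å for H1-O8 was 0.13 Å too short. The potential imitates ωB97M-V with def2-TZVPD. The energy of the saddle point was lowered by three tenths of a kcal/mol, to agree with DFT on steps of this kind. Electronic energies hold no zero-point energy, while a hydrogen moves in this step. The drawing leaves out a hydrogen bond from a hydroxyl hydrogen of the substrate to O4, present at the start.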